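In the step `C[C:5](=[O:10])[C:8](c1cccnc1)=[C:9]=[O:1].CO[C:3]#[CH:7]>>CO[c:3]1[o:10][c:5](C)[c:8](-c2cccnc2)[c:9](=[O:1])[cH:7]1`, a methyl group stands on C5, a pyridyl ring on C8, a methoxy group on C3 and a hydrogen atom on C7. As drawn, from left to right, this step is a [4+2] cycloaddition of an alpha-oxoketene with an alkyne to a 4H-pyran-4-one. The left-hand molecule `C[C:5](=[O:10])[C:8](=[C:9]=[O:1])c1cccnc1` contains a ketene unit that runs from C8 through C9 to O1, and a ketone carbonyl, C5 with O10, attached directly to C8. The other molecule on that side, `[CH:7]#[C:3]OC`, is a terminal alkyne whose triple bond joins C3 to C7. The right-hand side holds one molecule, `CO[c:3]1[cH:7][c:9](=[O:1])[c:8](-c2cccnc2)[c:5](C)[o:10]1`, built on a six-membered ring of five carbons and one oxygen. Its ring oxygen is O10, bonded to C3 and to C5, and its ring carbonyl carbon is C9, bonded to C7 and to C8 and carrying O1 outside the ring. The new bonds are O10-C3 and C9-C7, two in all, and each links one molecule of the left-hand side to the other. No link between atoms disappears; the remaining changes concern bond order. O10-C5 drops to a single bond. C8-C9 drops to a single bond as well. C5-C8 rises to a double bond. C3-C7 goes from a triple to a double bond. On the product side C3 carries two oxygen atoms, O10 and the methoxy oxygen. All energies are electronic energies in the gas phase; only the level of the energy changes: the geometries are those of B3LYP-D3(BJ)/def2-SVP; by reaction energy is meant the difference between the separate, relaxed molecules of the two sides. This step's reaction energy reads -76.9 kcal/mol at B3LYP-D3(BJ)/def2-SVP and -73.0 kcal/mol at ωB97M-V/def2-TZVP; that is a shift of +3.9 kcal/mol. Within the class, over 277 counted steps, the median shift is +6.0 kcal/mol and eight of ten fall between +4.5 kcal/mol and +7.2 kcal/mol; among those counted, this step lies under that span. For a further step of this class, its reaction energy at B3LYP-D3(BJ)/def2-SVP plus 6.0 kcal/mol stands for the one at ωB97M-V/def2-TZVP, give or take 1.5 kcal/mol, as far as that span reaches from the median; such a margin covers the move from one level to the other and says nothing of the error left at the second. On this step: -76.9 kcal/mol plus 6.0 kcal/mol gives -70.9 kcal/mol, against -73.0 kcal/mol at ωB97M-V/def2-TZVP, a gap of 2.1 kcal/mol, outside the margin.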